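Which bonds change when the substrate meets the pyridone, and what does that step cost?

Let us take the drawing first: `Cc1cc(C[N@H+:9](CC(C)(C)CNc2nc(N)n3nc(-c4ccco4)nc3n2)[C@@:2](Oc2ccccc2)(OC(C)(C)C)[O-:6])no1.[c:11]1(=[O:10])[nH:8]cccc1>>[C@@:2]([OH:6])(Oc1ccccc1)([N:9](Cc1noc(C)c1)CC(C)(CNc1nc2nc(-c3occc3)nn2c(N)n1)C)OC(C)(C)C.[OH:10][c:11]1[n:8]cccc1`. On the left, N9 carries H9 and a formal positive charge. It also bears a methylene group joined to a five-membered ring with a methyl group, and a chain with two methyl groups on one carbon that runs on to a fused ring system bearing a furan ring. N9 is bonded to C2, and C2 bears O6, which carries a formal negative charge, along with a phenoxy group and a tert-butoxy group. The pyridone is a six-membered ring. In it, N8 bears H8, and the neighbouring C11 bears O10. On the right, N9 and O6 are both neutral, and O10 bears a hydrogen. So O6-H8 and H9-O10 form, while N9-H9 and N8-H8 break.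

The step is a proton relay through 2-pyridone that turns a zwitterionic tetrahedral adduct into the neutral form.

From these structures one would expect the charged substrate to release much energy on becoming neutral. The forecaster reasoned that a strongly downhill step should have a low barrier. It assumed that the two partners would need little reorganisation. The forecaster reasoned that the alkoxide oxygen O6 should be the strongest base present, so H8 should sit largely on O6 at the saddle point. It reasoned that O10 should then become much more basic and pull H9 off N9. The forecaster pictured H9 as partly bound to N9 in the transition state, with a stretched contact to O10.

One convention comes first: the bond orders are of Wiberg's kind, taken from GFN2-xTB. In the reactant, the computation returns N9-H9 measuring 1.03 Å at the reactant end and N8-H8 at 1.04 Å at the path's reactant end. The saddle point shows lengths of 1.05 Å for O6-H8 and 1.34 Å for H9-O10 and 1.19 Å for N9-H9 and 1.53 Å for N8-H8 at the saddle point. The guess of 1.12 Å for O6-H8 proved 0.07 Å too long. As for the contact at O10, the guess of 1.35 Å for H9-O10 turned out 0.01 Å too long.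

For the two bonds that form, the computed structure shows O6-H8 with a bond order of 0.66 and H9-O10 with a bond order of 0.32. For the two that break, it has N9-H9 with a bond order of 0.55 and N8-H8 with a bond order of 0.19. Three neighbouring bonds belong to the same picture: C2-O6 with a bond order of 1.08, N9-C2 with a bond order of 0.84 and O10-C11 with a bond order of 1.33.

Now for the cost. The energies and structures were taken from a neural network potential, OrbMol v2. Gas-phase electronic energy is meant, measured from the minimum at the start of the path, unless said otherwise; at the start of the path the molecules form one complex. The step comes out with a 10.1 kcal/mol barrier. The blind forecast of 4.0 kcal/mol for the barrier turned out 6.1 kcal/mol too low. And where do the two sides stand? The calculation reports a 2.5 kcal/mol reaction energy between the path's two minima, the products lying together as one complex. At this level and between these minima the step is slightly uphill, so the guess of a strongly downhill step did not hold. The barrier is that of a single starting conformer. The potential approximates ωB97M-V in def2-TZVPD. The energy of the saddle point was lowered by three tenths of a kcal/mol, to agree with DFT on related steps.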